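A: In `[H]/N=C(\C)[N:4](C)[O:1][CH3:3]>>[H]/N=C(\C)[N+:4](C)([O-:1])[CH3:3]`, which bonds change, how far is the barrier of this step corrected, and what margin should I keep on a further step of its class?

B: The bond to be made is C3-N4 and the bond to be broken is C3-O1, and the methyl carbon C3 is the atom they have in common. The bonds that change in this step: a carbon-nitrogen bond forms and a carbon-oxygen bond breaks; the members of its class, steps that start from one molecule, drawn from two public data sets and recomputed here, share this pattern. Of a structure only the changing bonds, and which of them have an atom in common, decide on membership; 10 non-hydrogen atoms is the largest member's size. Now read the reactant from its left end. A nitrogen bearing one hydrogen is joined by a double bond to a carbon, and that carbon also carries a methyl group and a single bond to N4. N4 is a neutral nitrogen with three neighbours: that carbon, a methyl group and O1. O1 has two neighbours, N4 and C3, and C3 carries three hydrogens. The molecule is an open chain, with no ring anywhere in the drawing. The two atoms that exchange C3 are directly bonded to each other, N4 to O1. In the product, C3-N4 is the new bond. N4 now bears two methyl groups, O1 and the carbon of the double bond, four neighbours in all, and has a formal positive charge. O1 now bears N4 alone and has a formal negative charge.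

In this class one molecule passes through the saddle point; its barriers here are measured from the minimum at the reactant end of the path, at B3LYP-D3(BJ)/def2-SVP, on that level's own geometries and harmonic frequencies, the gas ideal at 1 atm, 298.15 K. Three terms lead from the electronic barrier to the free energy of activation: zero-point energy, thermal enthalpy, and minus the temperature times the entropy, each as a change. This step's barrier is 76.7 kcal/mol in electronic energy and 75.1 kcal/mol in free energy: a correction of -1.6 kcal/mol. Among 111 steps of this class the correction runs from -2.4 kcal/mol to -0.5 kcal/mol in four cases of five, with -1.6 kcal/mol as its median; the step told here lies inside that range. The rule to carry over: electronic barrier less 1.6 kcal/mol gives the barrier in free energy, within 1.1 kcal/mol for at least four in five counted steps. 76.7 kcal/mol less 1.6 kcal/mol leaves 75.1 kcal/mol; computed: 75.1 kcal/mol; the gap, 0.0 kcal/mol, lies inside the margin.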